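What can be read off the drawing, before any calculation is asked? In `CS/[CH:3]=[CH:2]/[CH:8]=[CH2:7]` the methylthio group sits on C3, one end of the diene, and the other end, C7, is a methylene end. In `O=C1OC(=O)[CH:5]=[CH:1]1` C1 and C5 each stand next to a carbonyl group of the five-membered anhydride ring.

What has to change? C7-C1 and C3-C5 are the two new bonds that form, C8-C2 rises to a double bond, and C7-C8, C2-C3 and C1-C5 each drop to a single bond. Where, then, is the fork, if the bonds are the same on both sides? The two paths go by the names endo and exo. The endo path is `CS/[CH:3]=[CH:2]/[CH:8]=[CH2:7].O=C1OC(=O)[CH:5]=[CH:1]1>>CS[C@H:3]1[CH:2]=[CH:8][CH2:7][C@H:1]2C(=O)OC(=O)[C@@H:5]12`. The exo path is `CS/[CH:3]=[CH:2]/[CH:8]=[CH2:7].O=C1OC(=O)[CH:5]=[CH:1]1>>CS[C@H:3]1[CH:2]=[CH:8][CH2:7][C@@H:1]2C(=O)OC(=O)[C@H:5]12`. The two products share their connectivity and differ in the configuration at C1 and C5. On each path the reacting atoms form a ring of six atoms at the transition state.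

What would one expect from these structures alone? The forecaster reasoned that the endo arrangement would bring the carbonyl carbons into a stabilising contact with C2 and C8. The forecaster thought that the exo arrangement would lose this contact. The forecaster judged that the methylthio group on C3 should not reverse this contrast. The forecaster expected that the endo transition state would lie below the exo one, and it put a figure on the gap.

What follows is electronic energy at ωB97M-V/def2-TZVP on geometries from B3LYP-D3(BJ)/def2-SVP in the gas phase wherever nothing else is named, with each barrier counted from the separated molecules. The blind forecast that the endo path would have the lower barrier holds: the barrier in electronic energy above the separated molecules at ωB97M-V/def2-TZVP//B3LYP-D3(BJ)/def2-SVP in the gas phase on the endo path, 9.2 kcal/mol, is lower than that on the exo path, 13.0 kcal/mol. On the size of the difference, the blind forecast of 2.0 kcal/mol for the gap by which the endo path would lie below the other, both barriers taken in electronic energy above the separated molecules at ωB97M-V/def2-TZVP//B3LYP-D3(BJ)/def2-SVP in the gas phase, came out 1.8 kcal/mol too small, which counts as a hit.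

What is the gap between the two paths by itself? The barrier in electronic energy above the separated molecules at ωB97M-V/def2-TZVP//B3LYP-D3(BJ)/def2-SVP in the gas phase of the endo path lies 3.8 kcal/mol below that of the exo path. The endo path is favoured over the exo path, of the paths computed.

Does the order of the barriers carry over to the products? The reaction energy in electronic energy between the separate, relaxed molecules of the two sides at ωB97M-V/def2-TZVP//B3LYP-D3(BJ)/def2-SVP in the gas phase on the endo path, -42.9 kcal/mol, is higher than that on the exo path, -45.9 kcal/mol.

What, then, do the transition states look like? Any talk of the progress of a bond needs a definition: charges are IAO charges and bond orders are Wiberg bond orders in the IAO basis, at B3LYP-D3(BJ)/def2-SVP. Where along the path do the two saddle points stand? The transition state is early in both paths. Are the two new bonds equally advanced at these points? At the endo transition state, C7-C1 is further along than C3-C5, and C7-C1 is further along than C3-C5 at the exo transition state.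

Do the progress of those bonds and the charges on the four carbons that join up set the two paths apart? The two paths are about the same in the share of its change in bond order that C7-C1 has made, the share of its change in bond order that C3-C5 has made, the charge on C7, the charge on C3, the charge on C1 and the charge on C5, all at the transition state.

One question remains for a sceptic: what do the barriers look like at the level of the geometries? The barrier in electronic energy above the separated molecules at B3LYP-D3(BJ)/def2-SVP in the gas phase on the exo path, 4.1 kcal/mol, is higher than that on the endo path, 0.9 kcal/mol.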